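`[RhH2+:6]<-1<-2(<-[CH:5](C[C@H](C[C@@H]3[C@]4(C)[C@@H](CC=C3C)C(C)(C)CCC4)OS(O)(=O)=O)=[CH2:4]2)(<-[OH]C)<-[P:2](C)(C)CC[P:1]1(C)C`

Both sides of this step keep the same carbon framework: two fused rings, one carrying a ring alkene with a methyl group on it, the other a geminal pair of methyl groups, with a further methyl group at the ring fusion. A methylene group joins this framework to a carbon bearing a hydrogen sulfate ester, and another methylene group links that carbon to C5. The ring alkene stays apart from the metal throughout. The step, shown whole, is this: `[RhH2+:6]<-1<-2(<-[CH:5](C[C@H](C[C@@H]3[C@]4(C)[C@@H](CC=C3C)C(C)(C)CCC4)OS(O)(=O)=O)=[CH2:4]2)(<-[OH]C)<-[P:2](C)(C)CC[P:1]1(C)C>>[RhH+:6]<-1(<-[OH]C)(<-[P:2](CC[P:1]1(C)C)(C)C)[C@@H:5](C[C@H](C[C@@H]1[C@@]2(C)CCCC(C)([C@@H]2CC=C1C)C)OS(O)(=O)=O)[CH3:4]`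

What happens here is a hydride shift from a cationic rhodium dihydride to the end carbon of a bound alkene. In the starting complex Rh6 bears bis(dimethylphosphino)ethane and methanol. The metal also holds a pair of hydrogens, H6 and an unlabelled one, and the terminal alkene of the chain side-on through C4 and C5. Both energies and geometries stem from a neural network potential named OrbMol v2. Three atoms carry the event: Rh6, H6 and C4. C4-H6 forms while Rh6-H6 and Rh6-C4 turn into an agostic contact. In the final drawing, C5 is an alkyl carbon bonded to Rh6 and a new stereocentre, C4 has become a methyl group, and the unnamed hydrogen remains on the metal.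

The drawing leaves several matters open. Is the alkene poised for the shift before it begins? At the start the alkene is already lined up with the bond from Rh6 to H6. What holds H6 once it has reached carbon? At the end H6 and C4 are held by Rh6 in an agostic contact that is not drawn. How is the charge treated? The whole holds a single positive charge, and no counterion was included. How many ligand arrangements entered the calculation? One arrangement of the ligands was computed.

The geometry begins with the departing hydrogen. Rh6-H6 comes to 1.63 Å at the saddle, against 1.58 Å in the first minimum and 1.85 Å in the second minimum. Rh6-C4 is 2.28 Å in the first minimum, 2.25 Å at the saddle point and 2.32 Å in the second minimum. Rh6-C5 is 2.15 Å in the transition structure and 2.06 Å in the second minimum. The phosphorus atoms come next. In the first minimum Rh6-P1 is 2.25 Å, at the transition state 2.30 Å, in the second minimum 2.36 Å. At the saddle point Rh6-P2 is 2.33 Å; it is 2.39 Å in the first minimum and 2.25 Å in the second minimum. Within the former alkene, C5-C4 runs from 1.37 Å through 1.42 Å at the saddle point to 1.49 Å. The new bond comes last. In the second minimum C4-H6 is 1.19 Å. The saddle-point length of C4-H6 is left out, as the method fixes it less well.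

OrbMol v2 was fitted to ωB97M-V/def2-TZVPD, and a small network trained at this level on similar steps corrected its electronic energies. The profile below rests on that correction. The scale is gas-phase electronic energy, from the starting form. The path crosses a saddle point 5.8 kcal/mol above the start. The barrier belongs to one initial conformer. Counted from the start, the final form is 1.5 kcal/mol higher. The profile leaves 4.3 kcal/mol for the reverse step. Zero-point energy is left out of the electronic energies, and a hydrogen moves in this step. Just this step of the cycle was calculated.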